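The question is which groups sit at the reacting atoms of the step `Fc1cccc([C:3]#[N+:4][O-:9])c1.CO[C:1]#[CH:5]>>CO[c:1]1[c:3](-c2cccc(F)c2)[n:4][o:9][cH:5]1`, which bonds are new on the product side, and which are gone.

As drawn, from left to right, this step is a 1,3-dipolar cycloaddition of a nitrile oxide to an alkyne.

Two molecules stand on the left. The nitrile oxide `[O-:9][N+:4]#[C:3]c1cccc(F)c1` carries a meta-fluorophenyl group on C3; N4 bears the formal positive charge and O9 the formal negative charge. The alkyne `[CH:5]#[C:1]OC` carries a methoxy group on C1 and a single hydrogen on C5. One molecule stands on the right: `CO[c:1]1[cH:5][o:9][n:4][c:3]1-c1cccc(F)c1`, an isoxazole, in which C1, C3, N4, O9 and C5 make up a ring of five atoms. Two bonds are new. C3-C1 joins the carbon with the aryl group to the carbon with the methoxy group, and O9-C5 joins the oxygen to the carbon with the hydrogen. N4 and O9 have lost their formal charges on the product side. No pair of atoms bonded on the left stands apart on the right, so no bond is gone outright. What is gone is the two triple bonds of the left side: each of C3-N4 and C1-C5 stands on the right as a bond of the ring.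

Both reaction energies are taken between the separate, relaxed molecules of the two sides, the reactant side's energy being taken off the product side's; throughout this class two molecules become one; the geometries, the harmonic frequencies and the energies all come from one level, B3LYP-D3(BJ)/def2-SVP in the gas phase. The electronic reaction energy of this step, -85.2 kcal/mol, becomes -80.2 kcal/mol with zero-point energy: the correction amounts to +5.0 kcal/mol. Zero-point energy is what vibrations hold even at absolute zero; one molecule made from two has more vibrations than the two had together. Over all 22,029 computed steps in which two molecules become one, whatever their class, none larger than 28 non-hydrogen atoms, the corrections centre on a median of +4.5 kcal/mol, with four in five between +3.4 kcal/mol and +5.6 kcal/mol; for a step whose class is not counted, that gives: electronic reaction energy plus 4.5 kcal/mol, margin 1.1 kcal/mol. That count is mostly of cycloadditions, though, and a whole class of any kind can lie outside its margin. +4.7 kcal/mol is the median correction of 231 counted steps of this one class; four in five of them lie from +3.9 kcal/mol to +5.1 kcal/mol; this step lies inside that range. Knowing the class sharpens the estimate: add 4.7 kcal/mol to the electronic reaction energy of a further step to reach the one with zero-point energy, margin 0.8 kcal/mol (how far that range reaches from its median); such a margin covers the correction alone and says nothing of how accurate either reaction energy is. Worked on this step, the rule by the count of molecules gives -80.7 kcal/mol; computed: -80.2 kcal/mol; 0.5 kcal/mol apart, inside the count's margin of 1.1 kcal/mol. By the class's median, -85.2 kcal/mol plus 4.7 kcal/mol, the estimate for this step is -80.5 kcal/mol: a gap of 0.3 kcal/mol to the computed -80.2 kcal/mol, inside the class's margin of 0.8 kcal/mol; here the class's rule comes nearer.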